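`CC(=O)[N-:1][N+:9](C)=[CH2:3].CO[CH:4]=[CH2:8]`

Two bonds have to form, C3-C8 and N1-C4, and the double bonds C3-N9 and C8-C4 each drop to a single bond, as drawn here: `CC(=O)[N-:1][N+:9](C)=[CH2:3].CO[CH:4]=[CH2:8]>>CO[C@H:4]1[N:1](C(C)=O)[N:9](C)[CH2:3][CH2:8]1`. The step drawn here, read from left to right, is a 1,3-dipolar cycloaddition of an azomethine imine to an alkene. The azomethine imine `[CH2:3]=[N+:9](C)[N-:1]C(C)=O` is a three-atom chain of C3, N9 and N1. C3 is a methylene end, with two hydrogens, double-bonded to N9. N9 carries the formal positive charge and a methyl group. N1 carries the formal negative charge and an acetyl group, joined through the acetyl carbon, and it bears no hydrogen. The alkene `[CH2:8]=[CH:4]OC` is methyl vinyl ether. Its C8 is a methylene end with two hydrogens. Its C4 bears one hydrogen and the methoxy group, joined through oxygen. The two molecules meet end to end: the methylene carbon C3 pairs with the methylene carbon C8, and the negatively charged nitrogen N1 pairs with the methoxy-bearing carbon C4. The product `CO[C@@H:4]1[CH2:8][CH2:3][N:9](C)[N:1]1C(C)=O` is a five-membered ring of C4, N1, N9, C3 and C8, with the two nitrogens side by side and both formal charges gone. C4 is now a stereocentre, holding its methoxy group and one hydrogen, with N1 and C8 as ring neighbours. The two barriers are taken from the separated molecules; one level serves throughout, B3LYP-D3(BJ)/def2-SVP, for geometries and harmonic frequencies too; free energies are for ideal gases at 1 atm each, 298.15 K; in this class two molecules meet at the saddle point. Three terms lead from the electronic barrier to the free energy of activation: zero-point energy, thermal enthalpy, and minus the temperature times the entropy, each as a change. This step's barrier goes from 5.2 kcal/mol in electronic energy to 19.2 kcal/mol in free energy: by +14.0 kcal/mol. +13.3 kcal/mol is the entropy term by itself: where two molecules moved and turned freely, one unit does so at the saddle point, and the rest has become vibration. In the 101 steps counted for this class the median correction is +14.6 kcal/mol, four in five from +13.8 kcal/mol to +15.4 kcal/mol; this step's correction lies inside that range. An estimate for a further step of the class: its electronic barrier and 14.6 kcal/mol on top, give or take 0.8 kcal/mol; at least four counted steps in five bear that out. Tried on this step: 5.2 kcal/mol and 14.6 kcal/mol add up to 19.8 kcal/mol; the calculation gives 19.2 kcal/mol: 0.6 kcal/mol off, inside the margin.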